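`C[C@H:8]([O:7][CH:9]=O)[NH2:4]`

The bonds to be made and broken are three, N4-C9, C9-O7 and C8-N4, in the step `C[C@H:8]([O:7][CH:9]=O)[NH2:4]>>C[CH:8]=[O:7].O=[CH:9][NH2:4]`. A carbon-nitrogen bond forms, a carbon-nitrogen bond breaks, a carbon-oxygen bond breaks and a carbon-oxygen single bond becomes a double bond: this step and the other members of its class, steps that start from one molecule, taken from two public data sets and computed anew, share this pattern of bonds. Membership goes by the changing bonds and by which of them share an atom, not by what else the molecule bears; the largest member has 10 non-hydrogen atoms. The reactant `C[C@@H:8]([NH2:4])[O:7][CH:9]=O` is one open-chain molecule, a formate ester whose alcohol carbon also bears an amino group. C8 is a stereocentre as drawn and carries a methyl group, a hydrogen, the amino nitrogen N4 and the ester oxygen O7. O7 links C8 to the formyl carbon C9, which bears a hydrogen and a doubly bonded oxygen without a label. N4 bears two hydrogens and, as drawn, has its one bond to carbon at C8. At the saddle point the reacting atoms C8, O7, C9 and N4 form a ring of four atoms. C8-N4 breaks and C9-O7 breaks, and the one molecule becomes two. N4-C9 is the new bond, and it gives formamide, `[NH2:4][CH:9]=O`, in which C9 bears N4 where it bore O7. C8-O7 rises to a double bond, and it gives acetaldehyde, `C[CH:8]=[O:7]`, in which C8 bears O7 as a carbonyl oxygen beside its methyl group and hydrogen. On geometries from B3LYP-D3(BJ)/def2-SVP throughout: electronic energies in the gas phase, with barriers from the minimum at the reactant end of the path. The barrier of this step: 48.7 kcal/mol at M06-2X/def2-TZVP; 46.8 kcal/mol at ωB97M-V/def2-TZVP; the move, -1.9 kcal/mol. That move has a median of -2.5 kcal/mol in its class (128 steps computed alike) and runs from -3.8 kcal/mol to -1.5 kcal/mol in eight of ten: this step lies inside that span. For a next step computed alike expect the barrier at ωB97M-V/def2-TZVP within 1.3 kcal/mol of its barrier at M06-2X/def2-TZVP plus the class's median: the sum lay that near in eight of ten or more of the steps counted. Left as it stands, this step's 48.7 kcal/mol at M06-2X/def2-TZVP lies 1.9 kcal/mol from its barrier at ωB97M-V/def2-TZVP; the class's median added gives a sum of 46.2 kcal/mol, 0.6 kcal/mol away: within the allowance. This step belongs to the 128 steps counted.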